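`C[C@:4]12[C@@H]([N+](=O)[O-])[C@H](C(F)(F)F)[C@H:6]([N:8]=[N:7]1)[N:3]=[N:5]2`

Two bonds have to break, C4-N5 and N3-C6, and four others change their order while the skeleton of the remaining ring stays in place. The reactant, `C[C@:4]12[C@@H]([N+](=O)[O-])[C@H](C(F)(F)F)[C@H:6]([N:8]=[N:7]1)[N:3]=[N:5]2`, is a bicycle with C4 and C6 as bridgeheads. Three bridges of two atoms each join them: one of N7 and N8, one of N5 and N3, and one of two carbons. Of these two carbons, the one attached to C4 bears the nitro group and the one attached to C6 bears the trifluoromethyl group; C4 also carries a methyl group. Breaking C4-N5 and N3-C6 releases the bridge of N5 and N3 as dinitrogen, `[N:3]#[N:5]`, and N5-N3 ends as its triple bond. In the ring that remains, C4-N7 rises to a double bond, C6-N8 rises to a double bond, and N8-N7 drops to a single bond. That ring is six-membered: `CC1=NN=C[C@@H](C(F)(F)F)[C@@H]1[N+](=O)[O-]`.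

The saddle point and the minima on both sides were optimised at B3LYP-D3(BJ)/def2-SVP. How high is the saddle point, and how far does that number differ from level to level on these geometries? For the energies, the level is B3LYP-D3(BJ)/def2-SVP in the gas phase and the energies are given in electronic energy, unless something else is named; a barrier is counted from the reactant at its lowest located minimum. The calculation finds an 8.1 kcal/mol barrier in electronic energy above the reactant at its lowest located minimum at B3LYP-D3(BJ)/def2-SVP in the gas phase. What separates the two sides of the step? Here the answer is a reaction energy in electronic energy between the separate, relaxed molecules of the two sides at B3LYP-D3(BJ)/def2-SVP in the gas phase that comes to -34.6 kcal/mol.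

The next level retains the functional and replaces the basis set, as a single point on each of the optimised structures. This single-point calculation yields a 6.9 kcal/mol barrier in electronic energy above the reactant at its lowest located minimum at B3LYP-D3(BJ)/def2-TZVP//B3LYP-D3(BJ)/def2-SVP in the gas phase. In electronic energy in the gas phase, the change from B3LYP-D3(BJ)/def2-SVP to B3LYP-D3(BJ)/def2-TZVP//B3LYP-D3(BJ)/def2-SVP lowers the barrier, counted from the reactant at its lowest located minimum, by 1.3 kcal/mol. For the two sides of the step, the result is a reaction energy in electronic energy between the separate, relaxed molecules of the two sides at B3LYP-D3(BJ)/def2-TZVP//B3LYP-D3(BJ)/def2-SVP in the gas phase that comes to -40.0 kcal/mol.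

The last level retains that basis set and replaces the functional, again as single points on the same optimised structures. For the saddle point, the computed value is an 11.1 kcal/mol barrier in electronic energy above the reactant at its lowest located minimum at ωB97M-V/def2-TZVP//B3LYP-D3(BJ)/def2-SVP in the gas phase. In electronic energy in the gas phase, the change from B3LYP-D3(BJ)/def2-SVP to ωB97M-V/def2-TZVP//B3LYP-D3(BJ)/def2-SVP raises the barrier, counted from the reactant at its lowest located minimum, by 2.9 kcal/mol. Between the two sides of the step stands a reaction energy in electronic energy between the separate, relaxed molecules of the two sides at ωB97M-V/def2-TZVP//B3LYP-D3(BJ)/def2-SVP in the gas phase that comes to -37.7 kcal/mol.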